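Given `CC(=O)[C:7]#[N+:1][S-:8].C1C[C:5](=[O:6])C1>>CC(=O)[C:7]1=[N:1][S:8][C:5]2(CCC2)[O:6]1`, how does this step run, and how high is its barrier?

Start from the frontier orbital energies of the two molecules. Partner A is `CC(=O)[C:7]#[N+:1][S-:8]`, which bears N1, C7 and S8, and partner B is `[O:6]=[C:5]1CCC1`, which bears C5 and O6. One convention comes with the energies: unless something else is named, an energy here is an electronic energy at M06-2X/def2-TZVP on geometries from B3LYP-D3(BJ)/def2-SVP in the gas phase, and a barrier is counted from the complex of the two partners. Partner A has the HOMO of partner A at -6.5 eV at B3LYP-D3(BJ)/def2-SVP and the LUMO of partner A at -2.7 eV at B3LYP-D3(BJ)/def2-SVP. Partner B has the HOMO of partner B at -6.8 eV at B3LYP-D3(BJ)/def2-SVP and the LUMO of partner B at -0.8 eV at B3LYP-D3(BJ)/def2-SVP. Which pairing of filled and empty orbital has the narrower gap? The gap from the HOMO of partner A to the LUMO of partner B at B3LYP-D3(BJ)/def2-SVP, 5.8 eV, is larger than the gap from the HOMO of partner B to the LUMO of partner A at B3LYP-D3(BJ)/def2-SVP, 4.0 eV.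

Now the drawn structures. The step drawn here, read from left to right, is a 1,3-dipolar cycloaddition of a nitrile sulfide to a carbonyl group. In partner A, C7 carries the acetyl group and is joined to N1, and N1 is joined to S8, which bears the negative charge. Partner B is a four-membered ring. Its carbonyl group is made up of C5 and O6. Two bonds form, C7-O6 and S8-C5. C7-N1, a triple bond as drawn, is a double bond in the product, and O6-C5 drops to a single bond. The product holds a five-membered ring that shares one atom with the four-membered ring.

How long are the new bonds at the transition state? The optimised structure has C7-O6 at 1.91 Å and S8-C5 at 2.58 Å at the transition state. Compare a C7-O6 distance of 1.37 Å at the product end of the path and an S8-C5 distance of 1.88 Å.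

How far has each bond come? Charges are IAO charges and bond orders are Wiberg bond orders in the IAO basis, at B3LYP-D3(BJ)/def2-SVP. C7-O6 has made 33% of its change in bond order at the transition state, and S8-C5 has made 37% of its change in bond order. The bond order of C7-O6 at the transition state, 0.35, and that of S8-C5, 0.35, are about the same. The two bonds being rewritten stand at a C7-N1 bond order of 2.14 at the transition state and an O6-C5 bond order of 1.52. Where on the path does this point lie? This is an early transition state, and along the path the bonds change in one stage.

Which way has charge moved by then? Partner A has given up 0.08 e of charge at the transition state, and partner B has taken up 0.08 e of charge at the transition state.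

What does it cost to bend each partner into shape? The electronic distortion energy of partner B at B3LYP-D3(BJ)/def2-SVP in the gas phase, 8.5 kcal/mol, is smaller than that of partner A, 19.9 kcal/mol.

How high is the climb? The calculation gives a 17.3 kcal/mol barrier in electronic energy above the complex of the two partners at M06-2X/def2-TZVP//B3LYP-D3(BJ)/def2-SVP in the gas phase.

And where does the step end? The path arrives at a reaction energy in electronic energy between the minima at the two ends of the path at M06-2X/def2-TZVP//B3LYP-D3(BJ)/def2-SVP in the gas phase that comes to -25.4 kcal/mol.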